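Here is the step as drawn: `C[O:9][C@@:2](C)(O)[C@@H:5](C)[OH:7]>>C[O:9][C@@H:5](C)[C:2](C)(O)[OH:7]`. This step is classed by the bonds that change in it: two carbon-oxygen bonds form and two carbon-oxygen bonds break; the other members are steps that start from one molecule, taken from two public data sets and computed anew, that share this pattern. The sorting looks at the changing bonds and at which of them share an atom, at nothing beyond in the molecule; the members hold up to 9 non-hydrogen atoms.

The bonds that have to be made and broken are these: C2-O7 forms and C5-O9 forms, while C2-O9 breaks and C5-O7 breaks. All four bonds belong to one short carbon chain in which C2 is bonded directly to C5. The reactant is a hemiketal at C2 and a secondary alcohol at C5. C2 carries a methyl group, a hydroxyl group and the methoxy oxygen O9, which bears a methyl group of its own. C5 carries a methyl group, one hydrogen and the hydroxyl oxygen O7. Both C2 and C5 are drawn as stereocentres, with two oxygens on C2 and one on C5. The reacting atoms are C2, C5, O7 and O9, and at the saddle point they form a ring of four atoms. The product is a geminal diol at C2 and a methyl ether at C5. C2 now bears O7 as a second hydroxyl group and has lost its methoxy group, which leaves it with two identical hydroxyl groups and no stereocentre at that carbon. C5 now bears the methoxy oxygen O9 in place of its hydroxyl group.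

Both barriers count from the minimum at the reactant end of the path, at B3LYP-D3(BJ)/def2-SVP, with geometries and harmonic frequencies of that level, as an ideal gas at 298.15 K and 1 atm; in this class one molecule passes through the saddle point. The Gibbs free energy of activation is the electronic barrier plus the changes in zero-point energy and thermal enthalpy, plus the entropy term, which is minus the temperature times the change in entropy. A correction of -5.2 kcal/mol leads from this step's barrier of 82.0 kcal/mol in electronic energy to 76.8 kcal/mol in free energy. By itself the entropy term is -1.9 kcal/mol: on one molecule's way to the saddle point, translation and nearly all rotation stay as they were. 127 of this class's steps give a median correction of -3.5 kcal/mol; their middle four fifths span -4.9 kcal/mol to -2.6 kcal/mol; the step told here lies under that range. For a further step of the class: its electronic barrier less 3.5 kcal/mol, margin 1.4 kcal/mol: enough in at least four of five counted steps. Applied here the rule yields 78.5 kcal/mol, the calculation 76.8 kcal/mol; that leaves 1.7 kcal/mol, which is outside the margin.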